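`C[N:1]([Cl:2])[B-:3]1([C:6](C)(C)C)OCCO1`

The question is how high the barrier of this step stands, from where it is counted, and where the step leads. N1 carries a methyl group and Cl2, and it is bonded to the negatively charged boron B3. B3 also bears the tert-butyl group through C6, and it holds two oxygens. The ring that contains these two oxygens has five members. The reaction as drawn is `C[N:1]([Cl:2])[B-:3]1([C:6](C)(C)C)OCCO1>>C[N:1]([B:3]1OCCO1)[C:6](C)(C)C.[Cl-:2]`. C6-N1 forms, while C6-B3 and N1-Cl2 break. As drawn, from left to right, this step is a shift of carbon from boron to nitrogen with loss of chloride.

From these structures the forecaster reasoned that N1-Cl2 was a weak bond with chloride as an excellent leaving group. It pictured a single concerted shift of the C6-B3 electrons onto N1 with chloride departing. It reasoned that a tertiary carbon should carry the partial positive charge of a migrating centre well. The forecaster concluded that these features should ease the climb to the saddle point. For the product, it expected the ring oxygens and the new amino nitrogen to donate into the vacant orbital of trigonal boron. It judged that a weak nitrogen-chlorine bond and a boron-carbon bond would give way to a strong carbon-nitrogen bond and a boron-nitrogen bond with double-bond character. The forecaster concluded that the step should be exothermic.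

From here on, unless the sentence names something else, read every energy as electronic energy at ωB97M-V/def2-TZVP on geometries from B3LYP-D3(BJ)/ma-def2-SVP (with p functions on hydrogen) in a conductor-like polarizable continuum model of tetrahydrofuran and every barrier as measured from the reactant at its lowest located minimum; the geometries were optimised in that medium too. The calculation finds a 19.7 kcal/mol barrier in electronic energy above the reactant at its lowest located minimum at ωB97M-V/def2-TZVP//B3LYP-D3(BJ)/ma-def2-SVP (with p functions on hydrogen) in a conductor-like polarizable continuum model of tetrahydrofuran. As to the height of this saddle point, the blind forecast of 15.0 kcal/mol for the barrier in electronic energy above the reactant at its lowest located minimum at ωB97M-V/def2-TZVP//B3LYP-D3(BJ)/ma-def2-SVP (with p functions on hydrogen) in a conductor-like polarizable continuum model of tetrahydrofuran was 4.7 kcal/mol too low.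

The next matter is the starting point of the count, which may also be the minimum at the reactant end of the path. That start yields a 19.1 kcal/mol barrier in electronic energy above the minimum at the reactant end of the path at ωB97M-V/def2-TZVP//B3LYP-D3(BJ)/ma-def2-SVP (with p functions on hydrogen) in a conductor-like polarizable continuum model of tetrahydrofuran.

Then comes the level of theory, with the structures left untouched. With the saddle point and the minima on both sides kept as optimised at B3LYP-D3(BJ)/ma-def2-SVP (with p functions on hydrogen), the barrier in electronic energy above the reactant at its lowest located minimum in a conductor-like polarizable continuum model of tetrahydrofuran comes to 8.2 kcal/mol at B3LYP-D3(BJ)/ma-def2-SVP (with p functions on hydrogen), 15.1 kcal/mol at PBE0-D3(BJ)/def2-TZVP, 17.8 kcal/mol at ωB97X-D/def2-TZVP and 19.7 kcal/mol at ωB97M-V/def2-TZVP.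

Where does the step lead? The path has a reaction energy that comes to -71.9 kcal/mol in electronic energy between the minima at the two ends of the path at ωB97M-V/def2-TZVP//B3LYP-D3(BJ)/ma-def2-SVP (with p functions on hydrogen) in a conductor-like polarizable continuum model of tetrahydrofuran. The same path shows a reaction energy that comes to -79.7 kcal/mol in electronic energy between the minima at the two ends of the path at B3LYP-D3(BJ)/ma-def2-SVP (with p functions on hydrogen) in a conductor-like polarizable continuum model of tetrahydrofuran. The separate molecules give a reaction energy that comes to -67.7 kcal/mol in electronic energy between the separate, relaxed molecules of the two sides at ωB97M-V/def2-TZVP//B3LYP-D3(BJ)/ma-def2-SVP (with p functions on hydrogen) in a conductor-like polarizable continuum model of tetrahydrofuran. The blind forecast of -45.0 kcal/mol for the reaction energy in electronic energy between the separate, relaxed molecules of the two sides at ωB97M-V/def2-TZVP//B3LYP-D3(BJ)/ma-def2-SVP (with p functions on hydrogen) in a conductor-like polarizable continuum model of tetrahydrofuran was 22.7 kcal/mol too high.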